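Which bonds have to be made and broken in `Cl[C@H:8]1[CH:1]=[CH:6][CH2:9]1>>Cl/[CH:8]=[CH:1]/[CH:6]=[CH2:9]`? Read the two sides atom by atom with me. C8-C9 has to break, and it is the one bond lost. Does anything have to be made between atoms that stood apart? No: every neighbour in the open chain is already a neighbour in the ring. C8-C1 rises to a double bond. C6-C9 rises to a double bond. C1-C6 drops to a single bond.

What do you start from? You have a ring of four carbons, and going round it you meet C8, C1, C6 and C9. C1 and C6 share the one double bond of the ring, and each carries one hydrogen. C9 is a methylene group. C8 bears the chlorine and one hydrogen, and it is a stereocentre as drawn. Notice that C8-C9 lies opposite C1-C6 in the ring.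

And where do you end? You end with an open chain of the same four carbons, in the order C8, C1, C6, C9, with a double bond at each end. C9 is now a terminal methylene group. The chlorine stays on C8, and the double bond at C8-C1 is drawn with the chlorine trans to C6. The stereocentre is gone. No hydrogen moves, and no atom carries a formal charge on either side. Count the electron pairs and you find one sigma pair and one pi pair in the ring, and two pi pairs in the chain.

How high is the pass between these two structures? Each number in a solvent rests on single points at the gas-phase geometries, in electronic energy at B3LYP-D3(BJ)/def2-SVP, and is set against the gas phase; the barrier is counted from the minimum at the reactant end of the path; up to 0.5 kcal/mol counts as about the same. For this step the calculation gives a barrier of 30.1 kcal/mol in the gas phase. The conductor-like model raises the barrier by 0.7 kcal/mol in acetonitrile and raises it by 0.4 kcal/mol in toluene: the second counts as about the same as in the gas phase. SMD raises the barrier by 1.3 kcal/mol in acetonitrile and raises it by 1.1 kcal/mol in toluene. For toluene SMD leaves the barrier 0.7 kcal/mol above the conductor-like model's, the larger of the two gaps between the models. The charges are IAO charges. The labelled atoms are the four ring carbons as drawn, C8, C1, C6 and C9: C8-C9 breaks, C8-C1 and C6-C9 rise to double bonds, and C1-C6 drops to a single bond. At the transition state the labelled atoms bear about as much charge, signs aside, as at the reactant end of the path. Of every 100 steps computed alike whose labelled atoms bear about as much charge, signs aside, at the transition state, acetonitrile in the conductor-like model lowers the barrier in 48, leaves it about the same in 35 and raises it in 17: this step is one of the 17 with the higher barrier; in SMD acetonitrile raises this step's barrier.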